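`c1ccc(O[C@H:6]([CH2:3][CH:9]=[CH2:4])[CH:5]=[CH2:7])cc1>>c1ccc(O/[CH:6]=[CH:5]/[CH2:7][CH2:4][CH:9]=[CH2:3])cc1`

`FC(F)(F)c1ccc([C@H:6]([CH2:3][CH:9]=[CH2:4])[CH:5]=[CH2:7])cc1>>FC(F)(F)c1ccc(/[CH:6]=[CH:5]/[CH2:7][CH2:4][CH:9]=[CH2:3])cc1`

Each of the two reactions drawn here, read from left to right, is a Cope rearrangement.

The two structures differ in one group, the one on C6. The phenoxy member carries there a phenoxy group, bonded to C6 through its oxygen; the 4-(trifluoromethyl)phenyl member carries a benzene ring, bonded to C6 through a ring carbon, with the trifluoromethyl group on the ring carbon opposite. The remaining atoms of the two reactants are the same. In each, C6 is a stereocentre bearing one hydrogen, an allyl arm that runs through C3 and C9 to C4, and a vinyl arm that runs through C5 to C7. The carbons thus make an open chain of six, in the order C4, C9, C3, C6, C5, C7, with a double bond at each end.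

In both reactions, C4-C7 forms between the two chain ends and C3-C6 breaks in the middle of the chain. C9-C3 rises to a double bond, as does C6-C5, while C4-C9 and C5-C7 each drop to a single bond. The varied group therefore stands on a reacting atom, one end of the breaking bond. Each product is again an open chain of six carbons, now in the order C6, C5, C7, C4, C9, C3, with a terminal double bond at C9-C3 and a trans double bond at C6-C5. The varied group sits on that trans double bond: the phenoxy member gives an enol ether, and the 4-(trifluoromethyl)phenyl member gives an alkene bearing the aryl ring.

Two barriers that lie 1.0 kcal/mol or less apart count as too close to call; both members' barriers are counted from the reactant at its lowest located minimum; no structure is optimised anew for either level: the geometries are those of B3LYP-D3(BJ)/def2-SVP; every barrier below is an electronic energy in the gas phase.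

At B3LYP/def2-SVP one finds a barrier of 34.2 kcal/mol for the phenoxy member and of 30.2 kcal/mol for the 4-(trifluoromethyl)phenyl member: the two lie 4.0 kcal/mol apart, and the 4-(trifluoromethyl)phenyl member has the lower barrier.

The barriers at B3LYP-D3(BJ)/def2-SVP are 31.8 kcal/mol for the phenoxy member and 27.8 kcal/mol for the 4-(trifluoromethyl)phenyl member: the two lie 4.0 kcal/mol apart, and the 4-(trifluoromethyl)phenyl member has the lower barrier.

Set against B3LYP/def2-SVP, B3LYP-D3(BJ)/def2-SVP moves the phenoxy member's barrier by -2.4 kcal/mol and the 4-(trifluoromethyl)phenyl member's by -2.4 kcal/mol; the gap, the 4-(trifluoromethyl)phenyl member's barrier less the phenoxy member's, stays at -4.0 kcal/mol: unchanged to the tenth.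

Across 254 counted pairs of 197 reactions in this class, barriers move by 2.7 kcal/mol in the median, gaps by 0.5 kcal/mol, each taken without its sign; in eight of ten pairs the gap moves by 0.9 kcal/mol at most; among the 156 pairs with a called gap at B3LYP/def2-SVP the order is the same at B3LYP-D3(BJ)/def2-SVP for 134, the other way round for 1 and too close to call for 21; the count takes in this pair too.

Should a further pair of this class come up, the gap at B3LYP-D3(BJ)/def2-SVP is estimated as the gap at B3LYP/def2-SVP, plus or minus 0.9 kcal/mol in eight cases of ten; the barriers themselves move at least twice as far: 2.7 kcal/mol in the median against 0.5 kcal/mol; what is counted is what the change of level does to a pair's gap, not the error of either level.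

For this pair the gap's move is 0.0 kcal/mol: within the 0.9 kcal/mol that covers eight cases of ten; the pair's order holds: the 4-(trifluoromethyl)phenyl member has the lower barrier at B3LYP/def2-SVP and at B3LYP-D3(BJ)/def2-SVP.

How often such an estimate holds was counted on some computed cases of the class; for further cases it may hold less often.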